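Which bonds have to be made and broken in `c1ccc([CH:1]=[N+:3]=[N-:8])cc1.C/[CH:5]=[CH:9]/C=O>>C[C@H:5]1[C@@H:1](c2ccccc2)[N:3]=[N:8][C@@H:9]1C=O`, and what barrier does the calculation give for this step? As drawn, from left to right, this step is a 1,3-dipolar cycloaddition of a diazo compound to an alkene. The bonds to be made are C1-C5, between two carbon atoms, and N8-C9, between a terminal nitrogen and a carbon. No bond breaks outright. C1-N3 drops to a single bond, and C5-C9 drops to a single bond. Between N3 and N8 a double bond is drawn on both sides of the reaction.

In the diazo compound `[N-:8]=[N+:3]=[CH:1]c1ccccc1`, C1 carries a phenyl ring and one hydrogen and is doubly bonded to N3. N3 bears the formal positive charge and is doubly bonded to the terminal N8, which bears the formal negative charge. In the alkene `C/[CH:5]=[CH:9]/C=O`, C5 and C9 share the carbon-carbon double bond. C5 carries a methyl group and one hydrogen, C9 carries an aldehyde group and one hydrogen, and the methyl and aldehyde groups stand trans across that double bond. The diazo carbon C1 is thus paired with the methyl-bearing C5, and the terminal nitrogen N8 with the aldehyde-bearing C9.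

In the product `C[C@H:5]1[C@@H:1](c2ccccc2)[N:3]=[N:8][C@@H:9]1C=O`, the new bonds C1-C5 and N8-C9 close a ring that holds both nitrogen atoms, and the formal charges are gone. C1, C5 and C9 are now stereocentres, each with one hydrogen, and they keep the phenyl ring, the methyl group and the aldehyde group respectively.

Counted from the separated molecules: electronic energies, gas phase, geometries from B3LYP-D3(BJ)/def2-SVP throughout. This step's barrier reads 17.7 kcal/mol at B3LYP/def2-SVP and 7.9 kcal/mol at B3LYP-D3(BJ)/def2-SVP, a move by -9.8 kcal/mol. Eight of ten of the 633 steps of its class computed alike show a move between -10.2 kcal/mol and -6.8 kcal/mol, with a median of -8.4 kcal/mol: this step lies inside that span. The barrier at B3LYP/def2-SVP with the class's median added came within 1.8 kcal/mol of the barrier at B3LYP-D3(BJ)/def2-SVP in eight of ten or more of these steps: allow for as much on a next step of the class. Tried on this step: 9.3 kcal/mol expected, 7.9 kcal/mol found at B3LYP-D3(BJ)/def2-SVP: off by 1.4 kcal/mol, inside the allowance.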